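`C[C:7]#[N+:6][CH2-:4].CC[C:8]#[CH:1]>>CC[C:8]1=[CH:1][CH2:4][N:6]=[C:7]1C`

`C[C:7]#[N+:6][CH2-:4].C[Si](C)(C)[C:8]#[CH:1]>>C[Si](C)(C)[C:8]1=[CH:1][CH2:4][N:6]=[C:7]1C`

One class holds both reactions shown: taken from left to right as drawn, either one is a 1,3-dipolar cycloaddition of a nitrile ylide to an alkyne.

The ethyl member and the trimethylsilyl member both have the same nitrile ylide on the left-hand side: C7 carries a methyl group and is triple-bonded to the formally positive N6, whose other neighbour is the formally negative methylene carbon C4. Beside the ylide stands a terminal alkyne, whose triple bond joins C8 to C1, and C1 bears hydrogen. The right-hand side of each reaction is one uncharged molecule with a five-membered ring. Two bonds are new there: C7-C8 forms and C4-C1 forms, closing the ring of C8, C1, C4, N6 and C7. As drawn, no pair of atoms loses its connection. What is gone is one bond from each triple bond: C8-C1 is drawn double on the right-hand side, and the carbon-nitrogen triple bond of the ylide is also drawn double there. The one group that is changed stands on C8: an ethyl group, attached through its methylene carbon, in the ethyl member, and a trimethylsilyl group, attached through silicon, in the trimethylsilyl member. On both sides of each reaction, this group stands directly on C8, an atom whose bonds change.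

Structures are not part of the comparison: reactants and products are the gas-phase ones in both media; either member's reaction energy is a difference between the separate, relaxed molecules of the two sides: right-hand side less left-hand side; lower means further towards the negative; at 1.0 kcal/mol or less apart, two reaction energies are too close to call; the four reaction energies are electronic energies, computed at B3LYP-D3(BJ)/def2-SVP.

In the gas phase the ethyl member shows a reaction energy of -93.1 kcal/mol, the trimethylsilyl member one of -87.6 kcal/mol; the difference comes to 5.5 kcal/mol, and the lower value belongs to the ethyl member.

For the reaction energy in a conductor-like polarizable continuum model of toluene the calculation returns -92.5 kcal/mol for the ethyl member and -87.1 kcal/mol for the trimethylsilyl member, so that the ethyl member lies 5.4 kcal/mol lower.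

The difference, the trimethylsilyl member's reaction energy less the ethyl member's, is itself a reaction energy: that of a formal exchange, the trimethylsilyl member's reaction run forwards and the ethyl member's run backwards.

Between the gas phase and the conductor-like model of toluene the shifts in reaction energy are +0.6 kcal/mol for the ethyl member, +0.5 kcal/mol for the trimethylsilyl member; that takes the difference from +5.5 kcal/mol to +5.4 kcal/mol: a change of 0.1 kcal/mol.

Within the class (330 counted pairs from 305 reactions), one reaction energy shifts by 0.6 kcal/mol and a pair's difference by 0.2 kcal/mol (median sizes); in eight pairs out of ten the difference changes by 0.3 kcal/mol at most; 193 pairs can be ranked in the gas phase, and in the conductor-like model of toluene the ranking is unchanged in 183, reversed in none and lost, as too close, in 10; this pair is one of the pairs counted for the class.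

In the case of one more pair from this class, the difference in the conductor-like model of toluene can be put equal to the one in the gas phase, a rule that is off by 0.3 kcal/mol or less eight times out of ten; the lower member stays the lower in 183 of 193 pairs that can be ranked; single reaction energies are shifted at least twice as much, 0.6 kcal/mol against 0.2 kcal/mol in the median; agreement between the two settings is counted; the accuracy of the continuum model is a separate matter.

Held against that rule, this pair's difference changes by 0.1 kcal/mol, within the rule's 0.3 kcal/mol; and the ethyl member keeps the lower reaction energy from the gas phase to the conductor-like model of toluene.

How often such an estimate holds was counted on some computed cases of the class; for further cases it may hold less often.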